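Look at the board with me: `COC[N:6]=[N+:1]=[N-:5].COCC[C:9]#[CH:2]>>COCC[c:9]1[n:5][n:1][n:6](COC)[cH:2]1`. What sits on the reacting atoms? The azide `COC[N:6]=[N+:1]=[N-:5]` carries a methoxymethyl group on N6, while N5 stands bare at the end of the nitrogen chain. The alkyne `[CH:2]#[C:9]CCOC` has a hydrogen on C2 and a methylene on C9, and that methylene bears a methoxymethyl group of its own. N6-C2 forms and N5-C9 forms, and the product `COCCc1cn(COC)nn1` holds a five-membered ring of three nitrogens and two carbons.

Now the one change. The second alkyne, `[CH:2]#[C:9]Cc1ncco1`, keeps the methylene on C9, and on that methylene an oxazol-2-yl ring replaces the methoxymethyl group. The azide stays as it was. The change touches neither a reacting atom nor an atom bonded to one.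

What should that do to the barrier? Here is how a forecaster working blind went about it. The forecaster reasoned that neither group is conjugated with the triple bond, and that its influence should reach C9 only through the saturated carbon. The forecaster judged the oxazole ring to pull electron density harder than the ether oxygen. That pull should lower the acceptor orbital of the alkyne and should help N5 bond to C9. The forecaster also pictured the flat ring folding back over the azide in the transition state. Such weak contacts would be absent in the separated molecules, and they should favour the oxazol-2-yl member. The forecaster expected both effects to point the same way, and it expected the oxazol-2-yl member to have the lower barrier by a gap that it put a figure on.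

Unless something else is named, barriers are counted from the separated molecules and given in electronic energy, in the gas phase, at ωB97M-V/def2-TZVP//B3LYP-D3(BJ)/def2-SVP. The blind forecast that the oxazol-2-yl member would have the lower barrier holds: the barrier in electronic energy above the separated molecules at ωB97M-V/def2-TZVP//B3LYP-D3(BJ)/def2-SVP in the gas phase for the oxazol-2-yl member, 18.8 kcal/mol, is lower than that for the methoxymethyl member, 20.8 kcal/mol. And the width of the gap? The blind forecast of 1.2 kcal/mol for the gap by which the oxazol-2-yl member would lie below the other, both barriers taken in electronic energy above the separated molecules at ωB97M-V/def2-TZVP//B3LYP-D3(BJ)/def2-SVP in the gas phase, came out 0.8 kcal/mol too small, which counts as a hit. In the calculation, the barrier in electronic energy above the separated molecules at ωB97M-V/def2-TZVP//B3LYP-D3(BJ)/def2-SVP in the gas phase of the oxazol-2-yl member lies 2.0 kcal/mol below that of the methoxymethyl member.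

Now open up each transition state. By bond order is meant the Wiberg bond order in the IAO basis, by charge the IAO charge, at B3LYP-D3(BJ)/def2-SVP. The methylene that carries the changed group is bonded to C9. The next bonds to ask about are N5-C9 and N6-C2. At the transition state of the methoxymethyl member, N6-C2 and N5-C9 are about equally far along, and at the transition state of the oxazol-2-yl member, N6-C2 and N5-C9 are about equally far along. Where on the path do the two saddle points stand? The transition state is early in both members. What about the remaining features of these structures? The two members are about the same in the mean share of their change in bond order that the two forming bonds have made, the charge on N6, the charge on N5, the charge on C2, the charge on C9 and the synchronicity, all at the transition state.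

Where does the step end? The reaction energy in electronic energy between the separate, relaxed molecules of the two sides at ωB97M-V/def2-TZVP//B3LYP-D3(BJ)/def2-SVP in the gas phase for the methoxymethyl member, -75.2 kcal/mol, is higher than that for the oxazol-2-yl member, -76.9 kcal/mol.

Now set one more pair of barriers beside the first. The barrier in electronic energy above the separated molecules at B3LYP-D3(BJ)/def2-SVP in the gas phase for the methoxymethyl member, 15.0 kcal/mol, is higher than that for the oxazol-2-yl member, 13.2 kcal/mol.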